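The forecaster could see the structures and the bonds that change, and it could see no number from any calculation. The step as drawn is `CN(C)[C:1]([O:4][CH2:6][C:2](C)=[CH2:5])=[S:8]>>CN(C)[C:1](=[O:4])[S:8][CH2:5][C:2](C)=[CH2:6]`. The step drawn here, read from left to right, is a concerted [3,3] rearrangement of an O-allylic thiono compound to the S-allylic thiolo compound.

Start with the left-hand structure. C1 carries the dimethylamino group, a double bond to S8 and a single bond to O4. O4 is joined to C6, C6 to C2, and C2 bears a methyl group and a double bond to C5. The atoms C1, O4, C6, C2, C5 and S8 make up the reacting ring of six atoms. S8-C5 forms and O4-C6 breaks. C1-O4 rises to a double bond and S8-C1 drops to a single bond. C6-C2 rises to a double bond and C2-C5 drops to a single bond.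

The forecaster reasoned that the carbonyl formed would be much stronger than the thiocarbonyl lost. It judged that the new carbon-sulfur bond would be weaker than the carbon-oxygen bond given up. The forecaster concluded that the net result would be clearly exothermic. It thought the exothermic drive and the donor nitrogen would lower the barrier a little. The same drive should pull the transition state toward the reactant side, and the forecaster expected an early transition state. It expected O4-C6 to be stretched only moderately. It also expected S8-C5 to remain long because of the large radius of sulfur and the early position.

Now to the energies. What follows is free energy (harmonic, 1 M) at ωB97M-V/def2-TZVP on geometries from B3LYP-D3(BJ)/def2-SVP in the gas phase wherever nothing else is named, with each barrier counted from the reactant at its lowest located minimum. The overall balance comes next: the calculation has a reaction energy in free energy (harmonic, 1 M) between the separate, relaxed molecules of the two sides at ωB97M-V/def2-TZVP//B3LYP-D3(BJ)/def2-SVP in the gas phase that comes to -12.7 kcal/mol. Then the climb itself. On the geometries optimised at B3LYP-D3(BJ)/def2-SVP, the saddle point's and those of the minima on both sides, the barrier in free energy (harmonic, 1 M) above the reactant at its lowest located minimum in the gas phase comes to 27.4 kcal/mol at B3LYP-D3(BJ)/def2-SVP, 26.4 kcal/mol at B3LYP-D3(BJ)/def2-TZVP, 33.4 kcal/mol at M06-2X/6-311+G(d,p), 34.3 kcal/mol at ωB97X-D/def2-SVP and 33.1 kcal/mol at ωB97M-V/def2-TZVP. The blind forecast of 29.0 kcal/mol for the barrier in free energy (harmonic, 1 M) above the reactant at its lowest located minimum at ωB97M-V/def2-TZVP//B3LYP-D3(BJ)/def2-SVP in the gas phase lies 4.1 kcal/mol under the calculated value.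

The surrounding medium is the next question. Going from the gas phase to the SMD (solvation model based on density) continuum model of toluene at B3LYP-D3(BJ)/def2-SVP, in electronic energy, moves the barrier, counted from the reactant at its lowest located minimum, by 0.2 kcal/mol, which counts as about the same. Going from the gas phase to the SMD (solvation model based on density) continuum model of acetonitrile at B3LYP-D3(BJ)/def2-SVP, in electronic energy, moves the barrier, counted from the reactant at its lowest located minimum, by 0.8 kcal/mol, which counts as about the same.

Now for the saddle point itself, which is a chair: the six atoms of the ring lie roughly as in the chair form of cyclohexane, not as in its boat form. The breaking bond starts from an O4-C6 distance of 1.44 Å at the reactant end of the path, and the optimised structure then has an O4-C6 distance of 1.90 Å at the transition state. The forecast of 2.05 Å for O4-C6 is 0.15 Å longer than the calculated value and counts as a hit. The forming bond closes on an S8-C5 distance of 1.85 Å at the product end of the path, and the saddle point has an S8-C5 distance of 2.60 Å at the transition state. The forecast of 2.60 Å for S8-C5 is exactly the calculated value and counts as a hit.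

How far have the bonds come at that point? The charges are IAO charges and the bond orders are of Wiberg's kind, in the IAO basis, at B3LYP-D3(BJ)/def2-SVP. The two drawn bonds stand at an S8-C5 bond order of 0.29 at the transition state and an O4-C6 bond order of 0.43. Around the ring, the saddle point also has a C1-O4 bond order of 1.33 and an S8-C1 bond order of 1.28. On the allyl side it has a C6-C2 bond order of 1.32 and a C2-C5 bond order of 1.54. Charges on the oxygen are -0.33 e on O4 at the reactant end of the path and -0.44 e on O4 at the transition state. S8-C5 stands at 30% of its change in bond order, and O4-C6 stands at 52% of its change in bond order. O4-C6 is further along than S8-C5 at the transition state. The two forming and breaking bonds have made 41% of their change in bond order on average at the transition state. The pair of drawn bonds shows a synchronicity of 0.74 at the transition state. Along the path the bonds change in one stage. The blind forecast that the transition state would be early does not hold: this is a central transition state.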